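`CC[C:3]#[C:5][CH2:6][O:8][S:4]Cc1ccccc1`

You have C3-S4 to make and C6-O8 to break, and this is the reaction that asks for both: `CC[C:3]#[C:5][CH2:6][O:8][S:4]Cc1ccccc1>>CC[C:3](=[C:5]=[CH2:6])[S@:4](Cc1ccccc1)=[O:8]`. As drawn, from left to right, this step is a [2,3]-sigmatropic rearrangement of a propargylic sulfenate to an allenyl sulfoxide. What do you start from? You start from a chain in which C3 and C5 share a triple bond; C3 bears an ethyl group, and C5 is joined to C6, a methylene carbon. C6 carries O8, and O8 is singly bonded to S4, whose other substituent is a benzyl group. Where does the new bond to sulfur land? It lands on C3, two bonds away from C6. At the saddle point, the reacting atoms C3, C5, C6, O8 and S4 form a ring of five atoms. And the bonds in between? C3-C5 drops to a double bond, C5-C6 rises to a double bond, and O8-S4 rises to a double bond. What is new in the product? It holds an allene, with C6 as its methylene end, and S4 now bears O8 as a sulfoxide oxygen, C3 and the benzyl group. Barriers from the reactant at its lowest located minimum, in electronic energy, in the gas phase, on geometries optimised at B3LYP-D3(BJ)/def2-SVP. This step's barrier reads 25.5 kcal/mol at M06-2X/def2-TZVP and 23.5 kcal/mol at ωB97M-V/def2-TZVP, a move by -2.0 kcal/mol. The class's own record, 72 steps computed alike: a median move of -1.8 kcal/mol, eight of ten from -2.5 kcal/mol to -1.5 kcal/mol: this step lies inside that span. The barrier at ωB97M-V/def2-TZVP of a next step computed alike is estimated by its barrier at M06-2X/def2-TZVP with the class's median added, give or take 0.7 kcal/mol: the sum lay that near in eight of ten or more of the steps counted. This step's own barriers, 25.5 kcal/mol at M06-2X/def2-TZVP and 23.5 kcal/mol at ωB97M-V/def2-TZVP, differ by 2.0 kcal/mol; the sum with the median, 23.7 kcal/mol, is 0.2 kcal/mol off, within the allowance. This step belongs to the 72 steps counted.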